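`C[C:4]1=[CH:3][CH:7]=[CH:8]C1.NC(=O)[CH:9]=[CH2:6]`

Six atoms make up the ring in which every bond of this step changes: C4, C3, C7 and C8 of the diene `CC1=CC=CC1`, and C6 and C9 of its partner `C=CC(N)=O`. With labels the step is `C[C:4]1=[CH:3][CH:7]=[CH:8]C1.NC(=O)[CH:9]=[CH2:6]>>C[C@:4]12C[C@H:8]([CH:7]=[CH:3]1)[C@@H:9](C(N)=O)[CH2:6]2`. Read from the drawn structures, C4-C6 forms and C8-C9 forms. C4-C3 drops to a single bond, and so do C7-C8 and C6-C9, while C3-C7 rises to a double bond. C4 carries the methyl group and C9 the amide group. The saddle point has the exo shape, with the diene s-cis.

How high is the barrier? A sceptic asks back: in which kind of energy, counted from where, by which method, in which surroundings? The terms have to be fixed before any value is quoted: the level is ωB97M-V/def2-TZVP//B3LYP-D3(BJ)/def2-SVP in the gas phase and the energies are given in electronic energy, unless something else is named; a barrier is counted from the separated molecules.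

On these terms the calculation finds a 13.0 kcal/mol barrier in electronic energy above the separated molecules at ωB97M-V/def2-TZVP//B3LYP-D3(BJ)/def2-SVP in the gas phase.

From where else can the climb be counted? The two partners form a complex on their way to the saddle point, and the climb can be counted from there. The same saddle point then shows an 18.1 kcal/mol barrier in electronic energy above the complex of the two partners at ωB97M-V/def2-TZVP//B3LYP-D3(BJ)/def2-SVP in the gas phase.

How far apart do the two starting points lie at the level of the geometry itself? There, counted from the complex of the two partners the barrier in electronic energy at B3LYP-D3(BJ)/def2-SVP in the gas phase is 7.3 kcal/mol higher than counted from the separated molecules. One caution: in a basis of this size each partner borrows the other's basis functions once the two are close, which lowers the complex and the transition state by a few kcal/mol against the separated molecules (basis-set superposition).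

What does the method do to the number when the geometries stay untouched? Side by side, with the saddle point and the minima on both sides kept as optimised at B3LYP-D3(BJ)/def2-SVP, the barrier in electronic energy above the separated molecules in the gas phase comes to 7.4 kcal/mol at B3LYP-D3(BJ)/def2-SVP, 9.1 kcal/mol at M06-2X/6-31G(d), 12.6 kcal/mol at M06-2X/def2-TZVP, 15.2 kcal/mol at ωB97X-D/def2-TZVP and 13.0 kcal/mol at ωB97M-V/def2-TZVP. Against the geometry's own level, going from B3LYP-D3(BJ)/def2-SVP to M06-2X/6-31G(d)//B3LYP-D3(BJ)/def2-SVP, in electronic energy in the gas phase, raises the barrier, counted from the separated molecules, by 1.7 kcal/mol. Next, going from B3LYP-D3(BJ)/def2-SVP to M06-2X/def2-TZVP//B3LYP-D3(BJ)/def2-SVP, in electronic energy in the gas phase, raises the barrier, counted from the separated molecules, by 5.2 kcal/mol. Further, going from B3LYP-D3(BJ)/def2-SVP to ωB97X-D/def2-TZVP//B3LYP-D3(BJ)/def2-SVP, in electronic energy in the gas phase, raises the barrier, counted from the separated molecules, by 7.7 kcal/mol.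

What remains to be asked is the medium. For toluene, going from the gas phase to a conductor-like polarizable continuum model of toluene at B3LYP-D3(BJ)/def2-SVP, in electronic energy, raises the barrier, counted from the separated molecules, by 1.2 kcal/mol, and going from the gas phase to the SMD (solvation model based on density) continuum model of toluene at B3LYP-D3(BJ)/def2-SVP, in electronic energy, raises the barrier, counted from the separated molecules, by 2.0 kcal/mol. For acetonitrile, going from the gas phase to a conductor-like polarizable continuum model of acetonitrile at B3LYP-D3(BJ)/def2-SVP, in electronic energy, raises the barrier, counted from the separated molecules, by 2.2 kcal/mol, and going from the gas phase to the SMD (solvation model based on density) continuum model of acetonitrile at B3LYP-D3(BJ)/def2-SVP, in electronic energy, raises the barrier, counted from the separated molecules, by 2.7 kcal/mol.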